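In `Cc1oc[cH:1][n:4]1>>Cc1[o+]c[c-:1][nH:4]1`, N4-H1 forms and C1-H1 breaks. A class here gathers steps in which the same bonds change; in this step a hydrogen-nitrogen bond forms and a carbon-hydrogen bond breaks; its fellow members are steps that start from one molecule, from two public data sets, recomputed here. The class takes in which changing bonds share an atom and leaves out all else in a structure; in size the members go up to 9 non-hydrogen atoms.

The reactant is an oxazole: a five-membered ring of three carbons, one oxygen and one nitrogen, with a methyl group on the ring carbon that lies between the oxygen and the nitrogen. That methyl-bearing carbon is one of the two ring neighbours of N4, and C1 is the other. C1 carries H1 as its one hydrogen, and its second ring neighbour is a carbon with a hydrogen of its own, which closes the ring through the oxygen. N4 carries no hydrogen in the reactant. C1 and N4 are directly bonded, so H1 only has to pass between two adjacent ring atoms, and the two changing bonds share H1. One molecule goes in and one comes out, and the two are isomers. In the product, N4 bears the former H1 and stays formally neutral, while C1 has no hydrogen and carries a formal negative charge. The new formal positive charge stands on the ring oxygen, so the drawn product holds two opposite charges within one neutral molecule.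

The two barriers are taken from the minimum at the reactant end of the path; one level serves throughout, B3LYP-D3(BJ)/def2-SVP, for geometries and harmonic frequencies too; free energies are for an ideal gas at 1 atm, 298.15 K; in this class one molecule passes through the saddle point. To the electronic barrier are added the changes in zero-point energy and thermal enthalpy and the entropy term, which is minus the temperature times the change in entropy. This step's barrier: 90.1 kcal/mol in electronic energy, 84.9 kcal/mol in free energy; the correction is -5.2 kcal/mol. The entropy term alone comes to -0.8 kcal/mol: a single molecule keeps its translation and nearly all its rotation on the way to the saddle point. 197 steps counted for the class: a median correction of -3.7 kcal/mol, four in five between -4.4 kcal/mol and -3.0 kcal/mol; this step's correction lies under that range. An estimate for a further step of the class: its electronic barrier with 3.7 kcal/mol taken off, give or take 0.7 kcal/mol; at least four counted steps in five bear that out. Here: 90.1 kcal/mol less 3.7 kcal/mol leaves 86.4 kcal/mol, against 84.9 kcal/mol computed: 1.5 kcal/mol apart, outside the margin.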